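`C[C:9](=[NH:2])[O:1][CH2:7]/[CH:3]=[CH:5]/c1ccc(Br)cc1`

Study notes on one step. Two bonds are at stake: N2-C5 has to form and O1-C7 has to break. The reaction as drawn: `C[C:9](=[NH:2])[O:1][CH2:7]/[CH:3]=[CH:5]/c1ccc(Br)cc1>>C[C:9]([NH:2][C@@H:5](c1ccc(Br)cc1)[CH:3]=[CH2:7])=[O:1]`. As drawn, from left to right, this step is a [3,3]-sigmatropic rearrangement of an allylic imidate to an amide (the Overman type).

Reading the left side atom by atom. C9 carries a methyl group, has a double bond to N2 and a single bond to O1. N2 bears one hydrogen. O1 is bonded to C7, a methylene carbon. C7 is bonded to C3, and C3 has a double bond to C5. C5 carries the benzene ring with its bromine.

Now the right side. N2 sits on C5, and C5 carries N2, C3 and the benzene ring. C9 has its double bond to O1, and C3 has a double bond to C7, which is now a methylene end. The bookkeeping as drawn: C9-O1 rises to a double bond and N2-C9 drops to a single bond. C7-C3 rises to a double bond and C3-C5 drops to a single bond. The methyl group and the bromine stay out of it: no bond to either is made or broken. At the transition state the reacting atoms form a ring of six atoms, in the chair shape.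

Convention for everything below: what follows is electronic energy at B3LYP-D3(BJ)/def2-SVP in the gas phase, with each barrier counted from the minimum at the reactant end of the path, wherever nothing else is named. For the bonds, the bond orders are of Wiberg's kind, in the IAO basis.

Where does the transition state lie? The transition state is reached at 44% of the stretch of the path in which the bonds change. Look at N2-C5 and O1-C7 there. 44% of the way along the stretch of the path in which the bonds change, the electronic energy at B3LYP-D3(BJ)/def2-SVP in the gas phase lies 37.2 kcal/mol above the minimum at the reactant end of the path; N2-C5 measures 2.17 Å (bond order 0.32), O1-C7 measures 1.99 Å (0.36).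

How high is the barrier? The climb comes out as a barrier of 37.2 kcal/mol in electronic energy above the minimum at the reactant end of the path at B3LYP-D3(BJ)/def2-SVP in the gas phase. Beside it stands a barrier of 41.5 kcal/mol in electronic energy above the minimum at the reactant end of the path at ωB97M-V/def2-TZVP//B3LYP-D3(BJ)/def2-SVP in the gas phase.

How much of their change have the forming and the breaking bond made at the transition state? The two forming and breaking bonds have made 47% of their change in bond order at the transition state, on average: by that measure (under 40% early, over 60% late) it is central; where it lies on the way, in per cent of the stretch, is another measure. Along the path the bonds change in one stage.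

Then N2-C5 and O1-C7 once more. 95% of the way along the stretch of the path in which the bonds change, the electronic energy at B3LYP-D3(BJ)/def2-SVP in the gas phase lies 15.3 kcal/mol above the minimum at the reactant end of the path; N2-C5 measures 1.62 Å (bond order 0.86), O1-C7 measures 2.39 Å (0.04). The path goes on beyond the point at 95% of that stretch: the energy there is still 26.5 kcal/mol above the minimum at the product end of the path. The whole step comes out with a -11.2 kcal/mol reaction energy in electronic energy between the minima at the two ends of the path at B3LYP-D3(BJ)/def2-SVP in the gas phase.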